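`c1ccc([C:9]([CH:5]=[C:7]=[O:2])=[O:6])cc1.COC[CH:8]=[O:3]`

A phenyl group on C9 and a methoxymethyl group on C8 are the substituents beside the reacting atoms of the reaction as drawn, `c1ccc([C:9]([CH:5]=[C:7]=[O:2])=[O:6])cc1.COC[CH:8]=[O:3]>>COC[C@H:8]1[O:6][C:9](c2ccccc2)=[CH:5][C:7](=[O:2])[O:3]1`. The step drawn here, read from left to right, is a [4+2] cycloaddition of an alpha-oxoketene with a carbonyl compound to a 1,3-dioxin-4-one. In the ketene `c1ccc([C:9]([CH:5]=[C:7]=[O:2])=[O:6])cc1`, C9 is a ketone carbon: it carries the phenyl ring and a double bond to O6, and a single bond joins it to C5. C5 bears one hydrogen and a double bond to C7, and C7 bears a double bond to O2, with no hydrogen and no further substituent of its own. The ketone group sits directly on the ketene unit at C5. In the aldehyde `COC[CH:8]=[O:3]`, C8 bears one hydrogen, a double bond to O3 and a methylene group, and that methylene group carries the methoxy group; the ether oxygen stands two bonds from C8 and keeps its bonds as drawn. Two bonds form between the molecules: O6-C8 joins the ketone oxygen to the aldehyde carbon, and C7-O3 joins the ketene carbon to the aldehyde oxygen. C8-O3 drops to a single bond, as do O6-C9 and C5-C7, and C9-C5 rises to a double bond. The product `COC[C@@H:8]1[O:3][C:7](=[O:2])[CH:5]=[C:9](c2ccccc2)[O:6]1` holds a new ring of six atoms: C8, O6, C9, C5, C7 and O3. In it C8 bears two ring oxygens, its hydrogen and the methoxymethyl group, and is drawn as a stereocentre of defined configuration; C9 bears the phenyl ring and O6; C5 keeps its hydrogen; C7 bears O2 as a carbonyl oxygen and O3 as a ring oxygen. Both barriers are electronic energies in the gas phase, counted from the complex of the two partners, on geometries from B3LYP-D3(BJ)/def2-SVP. Counted from the separated molecules this step's barrier at M06-2X/def2-TZVP is 5.6 kcal/mol: the two first bind to a complex 6.5 kcal/mol below them, and it is from that complex that the climb to the saddle point starts; so the barriers here count from it. Between M06-2X/def2-TZVP and ωB97M-V/def2-TZVP this step's barrier moves by -1.2 kcal/mol: from 12.1 kcal/mol to 10.9 kcal/mol. For that change the class's median is -1.1 kcal/mol over 248 steps computed alike; eight of ten lie between -1.5 kcal/mol and -0.7 kcal/mol; this step lies inside that span. The barrier at M06-2X/def2-TZVP with the class's median added came within 0.4 kcal/mol of the barrier at ωB97M-V/def2-TZVP in eight of ten or more of these steps: allow for as much on a next step of the class. For this step too the sum came within the allowance: 11.0 kcal/mol, 0.1 kcal/mol from its barrier at ωB97M-V/def2-TZVP; taken as it is, the barrier at M06-2X/def2-TZVP misses that at ωB97M-V/def2-TZVP by 1.2 kcal/mol; this step is itself among the 248 steps counted.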